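Start with what sits at the reacting atoms in `FC(F)(F)[C:1]#[N+:2][O-:8].C1C[C:4](=[O:5])C1>>FC(F)(F)[C:1]1=[N:2][O:8][C:4]2(CCC2)[O:5]1`. In `[O-:8][N+:2]#[C:1]C(F)(F)F` a trifluoromethyl group hangs on C1, which is triply bonded to N2; N2 carries the formal plus charge and also the oxygen O8, which carries the formal minus charge. In `[O:5]=[C:4]1CCC1`, cyclobutanone, the carbonyl carbon C4 is a member of a four-membered ring, with a methylene group on either side, and O5 is its carbonyl oxygen. The step drawn here, read from left to right, is a 1,3-dipolar cycloaddition of a nitrile oxide to a carbonyl group. Two bonds form, C1-O5 and O8-C4: C1 and O8, the two ends of the nitrile oxide, each take one atom of the carbonyl group. O5-C4 drops to a single bond, and C1-N2 is drawn double on the right-hand side. What is new in `FC(F)(F)[C:1]1=[N:2][O:8][C:4]2(CCC2)[O:5]1` is a five-membered ring of C1, N2, O8, C4 and O5, with the formal charges gone. C4 now bears two oxygens and is the spiro atom shared with the four-membered ring, while C1 bears the trifluoromethyl group, O5 and a double bond to N2. Geometries from B3LYP-D3(BJ)/def2-SVP; on them electronic energies in the gas phase, barriers from the separated molecules. -5.0 kcal/mol: by so much this step's barrier moves from B3LYP/def2-SVP, 17.9 kcal/mol, to B3LYP-D3(BJ)/def2-SVP, 12.9 kcal/mol. Eight of ten of the 69 steps of its class computed alike show a move between -6.5 kcal/mol and -4.8 kcal/mol, with a median of -5.5 kcal/mol: this step lies inside that span. The barrier at B3LYP-D3(BJ)/def2-SVP of a next step computed alike is estimated by its barrier at B3LYP/def2-SVP with the class's median added, give or take 1.0 kcal/mol: of the steps counted, eight of ten or more bear that out. This step's own barriers, 17.9 kcal/mol at B3LYP/def2-SVP and 12.9 kcal/mol at B3LYP-D3(BJ)/def2-SVP, differ by 5.0 kcal/mol; adding the median gives 12.4 kcal/mol and leaves 0.5 kcal/mol: within the allowance. This step is itself among the 69 steps counted.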